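The azide `CS(=O)(=O)N=[N+]=[N-]` and the alkene `C=CC1CC1` can join in two orientations: which orientation has the lower barrier, and in what do the two transition states differ?

Both paths start from the same two molecules and differ in which end of the azide meets which end of the alkene. With labels, the azide is `CS(=O)(=O)[N:5]=[N+:4]=[N-:2]`. N5 is bonded to the sulfur of the methanesulfonyl group, N4 stands in the middle of the chain, and N2 is the terminal nitrogen. As drawn, N4 bears the formal plus charge and N2 the formal minus charge. The alkene is `C1CC1[CH:8]=[CH2:1]`. Its double bond joins C8, which carries the cyclopropyl group and one hydrogen, to C1, the methylene end. Two bonds form on each path, one at each end of the azide, and the choice lies in which carbon goes to which nitrogen.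

One path is the substituted carbon at substituted nitrogen path, drawn as `CS(=O)(=O)[N:5]=[N+:4]=[N-:2].C1CC1[CH:8]=[CH2:1]>>CS(=O)(=O)[N:5]1[N:4]=[N:2][CH2:1][C@H:8]1C1CC1`. Here N5-C8 and N2-C1 form, and the product is `CS(=O)(=O)N1N=NC[C@H]1C1CC1`. The other is the substituted carbon at terminal nitrogen path, drawn as `CS(=O)(=O)[N:5]=[N+:4]=[N-:2].C1CC1[CH:8]=[CH2:1]>>CS(=O)(=O)[N:5]1[N:4]=[N:2][C@@H:8](C2CC2)[CH2:1]1`. Here N5-C1 and N2-C8 form, and the product is `CS(=O)(=O)[N:5]1[CH2:1][C@H:8](C2CC2)[N:2]=[N:4]1`. Each product is a ring of five atoms in which the methanesulfonyl group stays on N5 and the cyclopropyl ring stays intact. The two products differ in the place of the cyclopropyl group: on the carbon bonded to N5 in one, on the carbon bonded to N2 in the other. On each path N5-N4 drops to a single bond, and the bond between C8 and C1 drops to a single bond as well.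

Three questions stand open. How far has each new bond come at each transition state? How high is each barrier? And what sets the two transition states apart?

By bond order is meant the Wiberg bond order in the IAO basis, by charge the IAO charge, at B3LYP-D3(BJ)/def2-SVP. At each transition state the reacting atoms form a ring of five atoms. The optimised structure for the orientation that pairs the two substituted atoms has N5-C8 at 2.25 Å and N2-C1 at 2.06 Å at the transition state of the substituted carbon at substituted nitrogen path. How do the two new bonds stand against each other there? At the transition state of the substituted carbon at substituted nitrogen path, N5-C8 is less advanced than N2-C1. Turning to the other orientation, N5-C1 at the transition state of the substituted carbon at terminal nitrogen path, 2.15 Å, and N2-C8, 2.17 Å, are about the same. Where do these saddle points stand on their paths? The transition state is early in both paths.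

Next comes the height of each barrier. Energies are given in electronic energy at ωB97M-V/def2-TZVP//B3LYP-D3(BJ)/def2-SVP in the gas phase and a barrier is counted from the separated molecules, unless something else is named. In the calculation, from the substituted carbon at substituted nitrogen path to the substituted carbon at terminal nitrogen path the barrier in electronic energy above the separated molecules at ωB97M-V/def2-TZVP//B3LYP-D3(BJ)/def2-SVP in the gas phase goes up by 2.4 kcal/mol, from 17.5 kcal/mol to 19.9 kcal/mol. The substituted carbon at substituted nitrogen path is favoured over the substituted carbon at terminal nitrogen path, of the paths computed. The method used for the geometries has its own pair of barriers: the barrier in electronic energy above the separated molecules at B3LYP-D3(BJ)/def2-SVP in the gas phase on the substituted carbon at substituted nitrogen path, 10.1 kcal/mol, is lower than that on the substituted carbon at terminal nitrogen path, 13.0 kcal/mol. For the reaction as a whole, the reaction energy in electronic energy between the separate, relaxed molecules of the two sides at ωB97M-V/def2-TZVP//B3LYP-D3(BJ)/def2-SVP in the gas phase on the substituted carbon at substituted nitrogen path, -31.1 kcal/mol, and that on the substituted carbon at terminal nitrogen path, -30.2 kcal/mol, are about the same.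

What then sets the transition states apart? Each path brings the same three nitrogens and the same two carbons into its ring, and the contrast to look at is the charge on the two outer nitrogens. At the terminal nitrogen, the charge on N2 at the transition state of the substituted carbon at substituted nitrogen path, -0.13 e, and that at the transition state of the substituted carbon at terminal nitrogen path, -0.11 e, are about the same. At the nitrogen that carries the methanesulfonyl group, the charge on N5 at the transition state of the substituted carbon at substituted nitrogen path, -0.50 e, is more negative than that at the transition state of the substituted carbon at terminal nitrogen path, -0.46 e. Does the charge on N5 at the transition state go with the barrier here? In this pair the lower barrier in electronic energy above the separated molecules at ωB97M-V/def2-TZVP//B3LYP-D3(BJ)/def2-SVP in the gas phase goes with the more negative charge on N5 at the transition state.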